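`CC(C)(C1CCCC1)[c:8]1[n:7][s:2][c:6](=O)[o:1]1`

The bonds that have to break are C8-O1 and S2-C6, and the bonds that take on multiple-bond character are C8-N7 and C6-O1, in the step `CC(C)(C1CCCC1)[c:8]1[n:7][s:2][c:6](=O)[o:1]1>>CC(C)(C1CCCC1)[C:8]#[N+:7][S-:2].O=[C:6]=[O:1]`. The step drawn here, read from left to right, is a loss of carbon dioxide from a 1,3,4-oxathiazol-2-one to a nitrile sulfide.

What is the reactant? It is one neutral molecule built on a five-membered ring that holds two carbons, one nitrogen, one sulfur and one oxygen. Going round the ring, the atoms run O1, C8, N7, S2, C6 and back to O1.

What does each ring atom carry? C8 bears the only substituent on the ring, a saturated carbon that has no hydrogen. That carbon holds two methyl groups and a cyclopentyl group. C6 carries an oxygen outside the ring, joined to it by a double bond, and also stands between S2 and O1. N7 and S2 carry no substituent.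

Where does the ring come apart? The two breaking bonds lie on opposite sides of the ring, so it divides into two pieces. One piece holds C8, N7 and S2 with the substituent. The other holds C6, O1 and the oxygen outside the ring.

What is new in the products? C8-N7 is drawn as a triple bond, and N7 bears a formal positive charge. S2 is now a terminal atom with a formal negative charge, and its only neighbour is N7. In the second product, C6-O1 is a double bond, and C6 bears a double bond to each of its two oxygens. The two methyl groups and the cyclopentyl group are drawn the same on both sides of the arrow.

Counted from the reactant at its lowest located minimum: electronic energies, gas phase, geometries from B3LYP-D3(BJ)/def2-SVP throughout. At B3LYP/def2-SVP this step's barrier is 30.3 kcal/mol, at B3LYP-D3(BJ)/def2-SVP 30.9 kcal/mol: a move by +0.6 kcal/mol. For that change the class's median is -0.2 kcal/mol over 170 steps computed alike; eight of ten lie between -0.4 kcal/mol and -0.1 kcal/mol; this step lies over the upper end of that span. The class's median move, -0.2 kcal/mol, is small: what counts on a next step of this class computed alike is the allowance: the barrier at B3LYP/def2-SVP with the median added came within 0.2 kcal/mol of the barrier at B3LYP-D3(BJ)/def2-SVP in eight of ten or more of these steps. For this step the sum did not come within the allowance: 30.1 kcal/mol, 0.8 kcal/mol from its barrier at B3LYP-D3(BJ)/def2-SVP; taken as it is, the barrier at B3LYP/def2-SVP misses that at B3LYP-D3(BJ)/def2-SVP by 0.6 kcal/mol; this step is one of the 170 steps counted.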